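`[CH2:8]=[NH+:1][CH2-:2].C[C:5]#[C:3]C1CCC1`

The question is how exchanging the cyclobutyl group on C3 for a pentafluorophenyl group alters the barrier of this ring closure, and what differs at its transition state. The reaction as drawn for the cyclobutyl member is `[CH2:8]=[NH+:1][CH2-:2].C[C:5]#[C:3]C1CCC1>>C[C:5]1=[C:3](C2CCC2)[CH2:2][NH:1][CH2:8]1`, and the pentafluorophenyl member uses the alkyne `C[C:5]#[C:3]c1c(F)c(F)c(F)c(F)c1F` in its place. In the azomethine ylide `[CH2:8]=[NH+:1][CH2-:2]`, C8 is doubly bound to N1, which bears a positive formal charge, and C2 bears the negative one. In the alkyne, C5 carries a methyl group and C3 carries the group that is changed. Two bonds form, C8-C5 and C2-C3. The drawn product has a five-membered ring with one nitrogen in it. The changed group therefore stands directly on a reacting atom, C3, which takes up the new bond to C2.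

The forecaster reasoned that the ylide would pass electron density to the alkyne. It argued that the barrier should depend on how well the triple bond accepts that density. The cyclobutyl group was expected to act as an ordinary alkyl group with no conjugation to offer. The forecaster thought that five fluorines and a conjugated ring should make the alkyne a better acceptor. A tighter complex of the partners might eat into that advantage, but the forecaster judged that it would not reverse it. The forecaster concluded that the pentafluorophenyl alkyne would have the lower barrier, and it reasoned that the electronic gain would outweigh the penalties by a definite margin.

Here the level is ωB97M-V/def2-TZVP//B3LYP-D3(BJ)/def2-SVP in the gas phase, energies are told in electronic energy and a barrier is measured from the complex of the two partners, save where something else is named. On the ranking of the two members, the blind forecast that the pentafluorophenyl member would have the lower barrier holds: the barrier in electronic energy above the complex of the two partners at ωB97M-V/def2-TZVP//B3LYP-D3(BJ)/def2-SVP in the gas phase for the cyclobutyl member, 6.5 kcal/mol, is higher than that for the pentafluorophenyl member, 4.3 kcal/mol. The barrier in electronic energy above the complex of the two partners at ωB97M-V/def2-TZVP//B3LYP-D3(BJ)/def2-SVP in the gas phase of the cyclobutyl member lies 2.2 kcal/mol above that of the pentafluorophenyl member. As to the size of that gap, the blind forecast of 3.0 kcal/mol for the gap by which the pentafluorophenyl member would lie below the other, both barriers taken in electronic energy above the complex of the two partners at ωB97M-V/def2-TZVP//B3LYP-D3(BJ)/def2-SVP in the gas phase, came out 0.8 kcal/mol too large, which counts as a hit.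

The changed group stands on C3. The next bond to ask about is C2-C3. In the calculation, C2-C3 at the transition state of the cyclobutyl member, 2.50 Å, is shorter than that bond at the transition state of the pentafluorophenyl member, 2.64 Å. By bond order is meant the Wiberg bond order in the IAO basis, at B3LYP-D3(BJ)/def2-SVP. The share of its change in bond order that C2-C3 has made at the transition state of the pentafluorophenyl member, 14%, is smaller than that at the transition state of the cyclobutyl member, 20%.

The other new bond is C8-C5, at the carbon that bears the methyl group. Computed side by side, C8-C5 at the transition state of the pentafluorophenyl member, 2.42 Å, is shorter than that bond at the transition state of the cyclobutyl member, 2.48 Å. For its progress, the share of its change in bond order that C8-C5 has made at the transition state of the pentafluorophenyl member, 21%, and that at the transition state of the cyclobutyl member, 20%, are about the same.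

Within each transition state the two forming bonds can now be set against each other. C8-C5 at the transition state of the cyclobutyl member, 2.48 Å, and C2-C3, 2.50 Å, are about the same, and C8-C5 and C2-C3 are about equally far along at the transition state of the cyclobutyl member. For the other member, C2-C3 at the transition state of the pentafluorophenyl member, 2.64 Å, is longer than C8-C5, 2.42 Å. The transition state is early in both members.

Once the ring has closed, the two products can be compared with their starting complexes, and the reaction energy in electronic energy between the minima at the two ends of the path at ωB97M-V/def2-TZVP//B3LYP-D3(BJ)/def2-SVP in the gas phase for the pentafluorophenyl member, -83.1 kcal/mol, is lower than that for the cyclobutyl member, -81.0 kcal/mol.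

How does the C2-C3 distance at the transition state go with the barrier in this pair?

In this pair the lower barrier in electronic energy above the complex of the two partners at ωB97M-V/def2-TZVP//B3LYP-D3(BJ)/def2-SVP in the gas phase goes with the longer C2-C3 distance at the transition state.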